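`COC(=O)c1ccc([C:8]2=[CH:4][O:6][C:7]2(C)C)cc1`

One group is exchanged and nothing else: the 4-(methoxycarbonyl)phenyl group on C8 of `COC(=O)c1ccc(C2=COC2(C)C)cc1` is replaced by the fluoro group in `CC1(C)OC=C1F`. Both molecules contain a four-membered ring with one oxygen atom in it, a carbon-carbon double bond, and two methyl groups on one of the ring carbons bonded to that oxygen.

What has to happen to these rings? The drawn reactions are `COC(=O)c1ccc([C:8]2=[CH:4][O:6][C:7]2(C)C)cc1>>COC(=O)c1ccc([C:8]([CH:4]=[O:6])=[C:7](C)C)cc1` and `C[C:7]1(C)[O:6][CH:4]=[C:8]1F>>C[C:7](C)=[C:8](F)[CH:4]=[O:6]`. O6-C7 breaks and the ring opens. O6-C4 rises to a double bond, C8-C7 rises to a double bond, and C4-C8 drops to a single bond.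

Where does the exchanged group stand relative to all this? It sits on C8, whose neighbours are C4, C7 and the group itself, at both ends of the reaction. C8 neither gains nor loses a neighbour. It is bonded to C7, the carbon end of O6-C7. The group therefore stands on an atom next to one end of the breaking bond.

Three things are open. Does the exchange at C8 alter the barrier, and in which direction? How far has O6-C7 come at each transition state? Where does each reaction end?

The barrier is the first number wanted, and unless something else is named, an energy here is an electronic energy at ωB97M-V/def2-TZVP on geometries from B3LYP-D3(BJ)/def2-SVP in the gas phase, and a barrier is counted from the reactant at its lowest located minimum. For this ring opening, from the 4-(methoxycarbonyl)phenyl member to the fluoro member the barrier in electronic energy above the reactant at its lowest located minimum at ωB97M-V/def2-TZVP//B3LYP-D3(BJ)/def2-SVP in the gas phase goes up by 1.8 kcal/mol, from 27.8 kcal/mol to 29.6 kcal/mol.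

What does the breaking bond do at the saddle point of each member? Bond orders are Wiberg bond orders in the IAO basis, at B3LYP-D3(BJ)/def2-SVP. For the two members side by side, the share of its change in bond order that O6-C7 has made at the transition state of the fluoro member, 52%, is smaller than that at the transition state of the 4-(methoxycarbonyl)phenyl member, 60%. As to where each saddle point lies on its path, the transition state is central in both members.

Then the end of the step. The four-membered ring is gone from `COC(=O)c1ccc([C:8]([CH:4]=[O:6])=[C:7](C)C)cc1` and from `C[C:7](C)=[C:8](F)[CH:4]=[O:6]`, and both carry a carbon-oxygen double bond at C4 and a carbon-carbon double bond between C8 and C7. How do the two ends compare in energy? The reaction energy in electronic energy between the separate, relaxed molecules of the two sides at ωB97M-V/def2-TZVP//B3LYP-D3(BJ)/def2-SVP in the gas phase for the fluoro member, -27.4 kcal/mol, is lower than that for the 4-(methoxycarbonyl)phenyl member, -16.0 kcal/mol.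

How do the two barriers stand at the level of the geometry optimisation itself? The barrier in electronic energy above the reactant at its lowest located minimum at B3LYP-D3(BJ)/def2-SVP in the gas phase for the 4-(methoxycarbonyl)phenyl member, 24.0 kcal/mol, is lower than that for the fluoro member, 25.7 kcal/mol.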